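On seeing `COC(OC)[C:2](=[C:7]=[O:5])[C:3](C)=[O:10].FC(F)(F)[CH:8]=[O:9]>>COC(OC)[C:2]1=[C:3](C)[O:10][C@@H:8](C(F)(F)F)[O:9][C:7]1=[O:5]`, the forecaster thought at once of the chain O10, C3, C2 and C7 as one unit with a carbonyl oxygen and a ketene carbon at its ends. The step drawn here, read from left to right, is a [4+2] cycloaddition of an alpha-oxoketene with a carbonyl compound to a 1,3-dioxin-4-one. Partner A is `COC(OC)[C:2](=[C:7]=[O:5])[C:3](C)=[O:10]`, which bears C2, C3, O5, C7 and O10, and partner B is `[O:9]=[CH:8]C(F)(F)F`, which bears C8 and O9.

Reading the drawing as a chemist would, C2 carries the dimethoxymethyl group, C3 carries the methyl group, and C8 carries the trifluoromethyl group. Two bonds form, O10-C8 and C7-O9. O10-C3 drops to a single bond, C2-C7 drops to a single bond, C8-O9 drops to a single bond, and C3-C2 rises to a double bond. The product as drawn holds a six-membered ring.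

The forecaster reasoned that C7 would be the strongest electrophilic site in partner A. It expected C7 to attract O9 through a lone pair on that oxygen. The forecaster thought the trifluoromethyl group would make C8 unusually open to attack by O10. It argued that this help should still leave the two contacts unequal, with C7-O9 the tighter contact at the saddle point and O10-C8 the looser one. The forecaster reasoned that attack at the ketene carbon in the plane of the ketene would need no true orbital crossing. It judged that this should keep the barrier down. It also assumed that dipolar attraction would already line the partners up in the complex. The forecaster pictured a saddle point that should still look like the reactants, with both forming bonds considerably longer than in the product.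

Now to the computed structure, starting with the two contacts that make the ring. The calculation locates a saddle point with a single imaginary frequency of 211i cm-1, and along the path the bonds change in one stage.

The new ring bond from O10 to C8 ends as O10-C8 at 1.41 Å at the product end of the path, and the saddle point has O10-C8 at 1.94 Å at the transition state. The forecast of 2.25 Å for O10-C8 was 0.31 Å too long.

The ester bond of the ring gets the same treatment. The product has C7-O9 at 1.41 Å at the product end of the path, and the saddle point has C7-O9 at 2.13 Å at the transition state. The forecast of 1.85 Å for C7-O9 was 0.28 Å too short.

The motion across the saddle point can be split between these two contacts: O10-C8 makes up 33% of the stretching of the two forming bonds in the imaginary mode, and C7-O9 makes up 67% of the stretching of the two forming bonds in the imaginary mode.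

Distances alone leave open how much bonding is there. One convention is needed here: by bond order is meant the Wiberg bond order in the IAO basis, by charge the IAO charge, at B3LYP-D3(BJ)/def2-SVP. The saddle point has O10-C8 with a bond order of 0.32 at the transition state and C7-O9 with a bond order of 0.18. O10-C8 has covered 32% of the way to its product bond order, and C7-O9 has covered 20% of the way to its product bond order. The two forming bonds have made 26% of their change in bond order on average, and the pair shows a synchronicity of 0.76 at the transition state. In the old framework of partner A the saddle point has O10-C3 with a bond order of 1.55 at the transition state, C3-C2 with a bond order of 1.23 and C2-C7 with a bond order of 1.38. As for where the saddle point sits along the path, the blind forecast that the transition state would be early holds: the saddle point is early.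

Charge is the next thing a chemist would look at. Partner A has given up 0.11 e of charge at the transition state, and partner B has taken up 0.11 e of charge at the transition state. The aldehyde oxygen shows a charge of -0.33 e on O9 at the reactant end of the path and a charge of -0.44 e on O9 at the transition state. The acetyl oxygen shows a charge of -0.47 e on O10 at the reactant end of the path and a charge of -0.40 e on O10 at the transition state.

Then the frontier orbitals of the two partners. The gap from the HOMO of partner A to the LUMO of partner B at B3LYP-D3(BJ)/def2-SVP, 4.7 eV, is smaller than the gap from the HOMO of partner B to the LUMO of partner A at B3LYP-D3(BJ)/def2-SVP, 6.9 eV.

What remains is the cost of the ring closure, the figure anyone planning this step wants to see. The level is ωB97M-V/def2-TZVP//B3LYP-D3(BJ)/def2-SVP in the gas phase and the energies are given in electronic energy with zero-point energy, unless something else is named; a barrier is counted from the complex of the two partners. Bending the two molecules into their saddle-point shapes has a price, and the electronic distortion energy of partner A at B3LYP-D3(BJ)/def2-SVP in the gas phase, 12.3 kcal/mol, is larger than that of partner B, 6.1 kcal/mol. Set against that price stands an electronic interaction energy of -21.5 kcal/mol between the two distorted partners at the transition state at B3LYP-D3(BJ)/def2-SVP in the gas phase. For the whole step the calculation has a reaction energy of -17.8 kcal/mol in electronic energy with zero-point energy between the minima at the two ends of the path at ωB97M-V/def2-TZVP//B3LYP-D3(BJ)/def2-SVP in the gas phase. To get there, the pair has to clear a barrier of 10.8 kcal/mol in electronic energy with zero-point energy above the complex of the two partners at ωB97M-V/def2-TZVP//B3LYP-D3(BJ)/def2-SVP in the gas phase. The blind forecast of 10.0 kcal/mol for the barrier in electronic energy with zero-point energy above the complex of the two partners at ωB97M-V/def2-TZVP//B3LYP-D3(BJ)/def2-SVP in the gas phase was 0.8 kcal/mol too low, which counts as a hit.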